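Begin with the drawing, and trust nothing else yet: `C1CCC(CC1)COC(=O)C1=C(C)NC(C)=C(C1c1[nH]cn[c:1]1[Cl:7])C(=O)OCC1CCCCC1.C(C[NH2:2])C>>[c:1]1(c([nH]cn1)C1C(C(=O)OCC2CCCCC2)=C(NC(=C1C(OCC1CCCCC1)=O)C)C)[NH2+:2]CCC.[Cl-:7]`. C1 carries Cl7 and belongs to a ring of carbon and nitrogen atoms. That ring has five members, two of them nitrogens, and one of these nitrogens bears a hydrogen. One ring neighbour of C1 is the nitrogen without hydrogen; the other is a carbon bearing a second ring. The second ring has six members, one of them a nitrogen, and it carries two methyl groups and two ester groups, each ester ending in a cyclohexylmethyl group. N2 is the nitrogen of the propylamine, with two hydrogens and no formal charge. On the product side N2 is bonded to C1 and has a positive formal charge, and Cl7 is chloride. So C1-N2 forms and C1-Cl7 breaks. The change drawn is an attack by a neutral amine on a chlorine-bearing heteroaryl carbon.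

What has to be known? How high is the barrier of this step, which kind of energy is meant, and from which zero is it counted? Any number needs its convention: barriers start from the separate molecules, in gas-phase electronic energy, save where noted. Energies and geometries stem from OrbMol v2, which is a neural network potential.

For this step the computation gives a 34.9 kcal/mol barrier, in electronic energy, above the separate molecules. What becomes of that figure in free energy? The treatment of low modes after Grimme gives each vibration an entropy between that of a harmonic oscillator and that of a free rotor, closer to the rotor the softer the vibration, while zero-point energy and enthalpy stay harmonic. Treated so, the saddle point stands at a 49.0 kcal/mol barrier, in free energy (Grimme's treatment of low modes, at 298 K and 1 atm), above the isolated molecules. In free energy, the barrier counted from the isolated molecules stands 14.1 kcal/mol higher than in electronic energy. A single initial conformer stands behind the barrier.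

Where else can the count begin? The calculation also places the saddle point at a 42.2 kcal/mol barrier, in electronic energy, above the partners' complex. The electronic barrier is 7.3 kcal/mol higher from the two partners' complex than from the separate molecules. The free-energy counterpart is a 43.8 kcal/mol barrier, in free energy, above the partners' complex.

What lies on the product side? The step shows a -12.8 kcal/mol reaction energy, in electronic energy, between the minima at either end, where the products stay together as an ion pair (the zero here is the complex, not the separate molecules). The potential approximates ωB97M-V with def2-TZVPD. The energy of the saddle point was lowered by three tenths of a kcal/mol, to match DFT on similar steps.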